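Student: In this rearrangement, is the oxygen of the methoxy group at its most negative at the transition state, of the three places on the path?

Tutor: Here is the reaction as drawn: `C[O:8][C@H:5](C)[C@@:6](C)(N)[CH:4](C)C>>C[O:8][C@@:6](C)(N)[C@H:5](C)[CH:4](C)C`. The molecule is an open chain with a methoxy group on one carbon and, next to it, a carbon bearing an amino group, a methyl group and an isopropyl group. The methoxy group and the isopropyl group change places: C5-C4 forms, C6-O8 forms, C6-C4 breaks and C5-O8 breaks. The reacting atoms make a ring of four atoms at the transition state.

Reactant end of the path, transition state, product end: in that order, the labelled atoms' IAO charges, at B3LYP-D3(BJ)/def2-SVP, in e: C4 -0.08, -0.17, -0.08; C6 0.14, 0.27, 0.32; O8 -0.40, -0.66, -0.43; C5 0.11, 0.03, -0.10.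

O8 is the ether oxygen, joined to its own methyl group throughout, and in the calculation O8 is more negative at the transition state than at either end of the path: by 0.26 e than at the reactant end, by 0.23 e than at the product end. C6 is the carbon that holds the amino group and a methyl group, and on the way to the transition state C6 has become more positive by 0.13 e: the largest such shift among the labelled atoms. Signs left aside, there is more charge on the labelled atoms at the transition state than at the reactant end of the path or at the product end.

Once more in the order reactant end of the path, transition state, product end, the bonds that change have these Wiberg orders (IAO basis, at B3LYP-D3(BJ)/def2-SVP): C5-C4 0.00, 0.37, 0.98; C6-O8 0.01, 0.07, 0.88; C6-C4 0.96, 0.23, 0.00; C5-O8 0.94, 0.27, 0.02.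

C6-C4 ties the isopropyl carbon to the amino-bearing carbon, while C6-O8 is the contact of the ether oxygen with that same carbon; among the bonds that form or break the one furthest along at the transition state is C6-C4, which breaks, at 76% of its change in bond order; the one least far along is C6-O8, which forms, at 6%. Reactant end of the path, transition state, product end: in that order, the sum of the Wiberg orders of the changing bonds that end at one atom: O8 (C6-O8 and C5-O8): 0.95, 0.34, 0.90, the transition state's the lowest of the three; C6 (C6-O8 and C6-C4): 0.97, 0.30, 0.88, the transition state's the lowest of the three. Of every 100 labelled atoms, in the steps computed for this set as this one was, that have two or more changing bonds and are more negative at the transition state than at either end of the path, the sum of these bonds' orders is lowest at the transition state, by 0.10 or more against both ends, in 95, neither lowest nor highest by that much in 5, and highest in 0; O8 is one of the 95 with the lowest sum at the transition state.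

For this exchange of the methoxy group and the isopropyl group between C5 and C6, the computed path has a barrier in electronic energy above the minimum at the reactant end of the path at ωB97M-V/def2-TZVP//B3LYP-D3(BJ)/def2-SVP in the gas phase that comes to 89.7 kcal/mol.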